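I start with what is drawn. The diene is `Br[c:8]1[cH:9][cH:5][cH:3]o1`, a five-membered ring with an oxygen in it. Bromine sits on C8, right next to the ring oxygen. C3 stands on the other side of that oxygen and carries a hydrogen. The dienophile is `[CH2:1]=[C:7](C)C=O`. C7 carries a methyl group and the aldehyde group. C1 is a plain methylene end.

Now the fork. C8 and C3 must each bond to one end of the double bond C1-C7. I see two ways to do that. In the meta pairing, C8-C1 and C3-C7 form: `Br[c:8]1o[cH:3][cH:5][cH:9]1.C[C:7](C=O)=[CH2:1]>>C[C@:7]1(C=O)[C@@H:3]2O[C@@:8](Br)([CH:9]=[CH:5]2)[CH2:1]1`. In the ortho pairing, C3-C1 and C8-C7 form: `Br[c:8]1o[cH:3][cH:5][cH:9]1.C[C:7](C=O)=[CH2:1]>>C[C@@:7]1(C=O)[C@:8]2(Br)O[C@@H:3]([CH:5]=[CH:9]2)[CH2:1]1`. Either way two bonds form, and the reacting atoms make a ring of six atoms at the transition state. C9-C5 rises to a double bond. C8-C9, C5-C3 and C1-C7 drop to single bonds. Each pairing comes as endo and as exo. That gives me four paths from one pair of molecules: endo meta, exo meta, exo ortho and endo ortho.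

What would one anticipate from the structures alone? The forecaster reasoned that the bromine on C8 would be a weak donor. It reasoned that the largest reactive coefficient of the ring would then lie on C3. The forecaster thought that the aldehyde group would make C1 the most reactive site of the dienophile. Pairing C3 with C1 should give the ortho paths the good electronic match. The meta paths would join C3 to C7 and C8 to C1, and they would lose that match. The forecaster expected that both ortho paths would lie below both meta paths. On endo against exo, the forecaster argued that the aldehyde group would gain little in the endo arrangement. It reasoned that the ring oxygen would tend to repel the carbonyl oxygen. The forecaster expected that exo would lie slightly below endo within each pairing, and that this gap would be smaller than the one between ortho and meta.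

What follows is electronic energy at ωB97M-V/def2-TZVP on geometries from B3LYP-D3(BJ)/def2-SVP in the gas phase wherever nothing else is named, with each barrier counted from the separated molecules. Now the four barriers: the blind forecast that the barriers would rise in the order the exo ortho path, the endo ortho path, the exo meta path and the endo meta path does not hold: in rising order of the barrier in electronic energy above the separated molecules at ωB97M-V/def2-TZVP//B3LYP-D3(BJ)/def2-SVP in the gas phase: the endo ortho path, 20.3 kcal/mol, and the endo meta path, 20.8 kcal/mol, about the same; the exo meta path, 22.1 kcal/mol, and the exo ortho path, 22.7 kcal/mol, about the same.

I want to see what each saddle point looks like. Bond orders are Wiberg bond orders in the IAO basis, at B3LYP-D3(BJ)/def2-SVP. I take the meta pairing now. On its endo side I find 1.92 Å for C8-C1 and 2.52 Å for C3-C7 at the transition state of the endo meta path. On average the two forming bonds stand at 41% of their change in bond order, and the transition state of the endo meta path is central. On its exo side I find 1.92 Å for C8-C1 and 2.50 Å for C3-C7 at the transition state of the exo meta path. On average the two forming bonds stand at 41% of their change in bond order, and the transition state of the exo meta path is central.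

The ortho pairing is next. On its exo side I find 2.61 Å for C8-C7 and 1.88 Å for C3-C1 at the transition state of the exo ortho path. On average the two forming bonds stand at 41% of their change in bond order, and the transition state of the exo ortho path is central. On its endo side I find 2.73 Å for C8-C7 and 1.87 Å for C3-C1 at the transition state of the endo ortho path. On average the two forming bonds stand at 38% of their change in bond order, and the transition state of the endo ortho path is early.

Back to the energies, and I set the two endo paths side by side. The barrier in electronic energy above the separated molecules at ωB97M-V/def2-TZVP//B3LYP-D3(BJ)/def2-SVP in the gas phase of the endo meta path and that of the endo ortho path lie 0.5 kcal/mol apart, which counts as about the same. The endo ortho path and the endo meta path lie too close to name a winner. I bring in the exo meta path next: the barrier in electronic energy above the separated molecules at ωB97M-V/def2-TZVP//B3LYP-D3(BJ)/def2-SVP in the gas phase of the endo ortho path lies 1.8 kcal/mol below that of the exo meta path. The exo ortho path comes after it: the barrier in electronic energy above the separated molecules at ωB97M-V/def2-TZVP//B3LYP-D3(BJ)/def2-SVP in the gas phase of the endo ortho path lies 2.4 kcal/mol below that of the exo ortho path. Over all four paths the calculation gives a range of 2.4 kcal/mol between the lowest and the highest value of the barrier in electronic energy above the separated molecules at ωB97M-V/def2-TZVP//B3LYP-D3(BJ)/def2-SVP in the gas phase in the series.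

What sets the four transition states apart? I ask about synchronicity. In rising order of the synchronicity at the transition state: the endo ortho path, 0.45; the exo ortho path, 0.55; the endo meta path, 0.62, and the exo meta path, 0.64, about the same. I look at the meta pairing bond by bond: at the transition state of the endo meta path, C3-C7 is less advanced than C8-C1, and at the transition state of the exo meta path, C8-C1 is further along than C3-C7. I do the same for the ortho pairing: C3-C1 is further along than C8-C7 at the transition state of the endo ortho path, and at the transition state of the exo ortho path, C3-C1 is further along than C8-C7.

One question remains, and it concerns the four bicyclic products. In rising order of the reaction energy in electronic energy between the separate, relaxed molecules of the two sides at ωB97M-V/def2-TZVP//B3LYP-D3(BJ)/def2-SVP in the gas phase: the exo ortho path, -14.0 kcal/mol, and the exo meta path, -13.7 kcal/mol, and the endo ortho path, -13.3 kcal/mol, and the endo meta path, -13.1 kcal/mol, about the same.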